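What sits on the reacting atoms? You can read it straight off the drawing: `C/[N:2]=[N+:6](\C)[N-:8]C.N#CC[CH:9]=[CH2:5]>>C[N:2]1[N:6](C)[N:8](C)[C@H:9](CC#N)[CH2:5]1`. The step drawn here, read from left to right, is a 1,3-dipolar cycloaddition of an azimine to an alkene. Start with the azimine, a chain of three nitrogens, N2, N6 and N8, each with one methyl group on it. N2 is joined to N6 by a double bond, N6 carries the formal positive charge, and N8 carries the formal negative charge. Now the alkene. Its methylene end is C5, a carbon with two hydrogens. And C9, its partner in the double bond? It bears one hydrogen and a cyanomethyl group. Which bonds must change? Two bonds form: N2-C5 joins one end of the nitrogen chain to the methylene end, and N8-C9 joins the other end of the chain to the carbon with the cyanomethyl group. N2-N6 drops to a single bond, and C5-C9 drops to a single bond. What do you get? A ring of five atoms, three nitrogens in a row and two carbons, with no formal charges on it. The product as drawn has one configuration at C9. Every structure stays as optimised in the gas phase; a solvent model changes the energy alone; a barrier is counted from the separated molecules; the barriers told here are electronic energies, all at B3LYP-D3(BJ)/def2-SVP. The path computed for this step runs through the exo saddle point. The barrier of this step is 16.6 kcal/mol in the gas phase, 18.3 kcal/mol in a conductor-like polarizable continuum model of acetonitrile; the shift with the change of medium is +1.7 kcal/mol. Looking at all 203 counted steps of this class, eight of ten shifts lie from +1.7 kcal/mol to +6.3 kcal/mol, around a median of +4.1 kcal/mol; this step belongs to those counted and lies at the lower edge of that span. If a further step of this class is in question, the barrier in the gas phase plus 4.1 kcal/mol serves as the estimate of the one in the conductor-like model of acetonitrile; the margin that goes with the estimate is 2.4 kcal/mol (so far does the span reach from its median); the margin is on the shift alone, not on how true the continuum model is; at 2.4 kcal/mol the margin is over half of the median's 4.1 kcal/mol: the rule says which way the barrier shifts rather than how far. This step's barrier by the rule is 16.6 kcal/mol plus 4.1 kcal/mol, which is 20.7 kcal/mol, beside 18.3 kcal/mol computed in the conductor-like model of acetonitrile, and that leaves 2.4 kcal/mol, inside the margin; without the 4.1 kcal/mol of the rule the gap is 1.7 kcal/mol, the smaller of the two: here the 4.1 kcal/mol takes the estimate further off.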